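Note for later me: start with the groups on the reacting atoms, straight off the drawing: `[CH:9]#[N+:8][O-:4].CCS(=O)(=O)[C:1]#[N:5]>>CCS(=O)(=O)[c:1]1[o:4][n:8][cH:9][n:5]1`. As drawn, from left to right, this step is a 1,3-dipolar cycloaddition of a nitrile oxide to a nitrile. The nitrile oxide `[CH:9]#[N+:8][O-:4]` is a chain of three heavy atoms, with C9 and O4 at its ends and N8 in the middle. C9 carries one hydrogen atom and no other substituent. N8 bears the formal positive charge and O4 the formal negative charge. C9-N8 is drawn as a triple bond, N8-O4 as a single bond. The other molecule, `CCS(=O)(=O)[C:1]#[N:5]`, is a nitrile, with C1 and N5 joined by a triple bond. C1 is tied to the sulfur of an ethylsulfonyl group, and that sulfur also holds two doubly bonded oxygen atoms and an ethyl group. N5 carries no substituent. None of the bonds inside the ethylsulfonyl group change in this step.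

Now the bonds. Two bonds form. C9-N5 forms, joining the carbon end of the nitrile oxide to the nitrile nitrogen. O4-C1 forms, joining the oxygen end of the nitrile oxide to the nitrile carbon. The C9-N8 triple bond drops to a double bond, and the N5-C1 triple bond drops to a double bond in the same step. At the saddle point the reacting atoms form a ring of five atoms. The product `CCS(=O)(=O)[c:1]1[n:5][cH:9][n:8][o:4]1` is a five-membered ring of one oxygen, two nitrogen and two carbon atoms, with the ethylsulfonyl group on C1 and the hydrogen atom on C9, and the drawing shows no formal charges on N8 or O4.

Barriers from the separated molecules, in electronic energy, in the gas phase, on geometries optimised at B3LYP-D3(BJ)/def2-SVP. This step's barrier reads 14.4 kcal/mol at M06-2X/def2-TZVP and 12.1 kcal/mol at ωB97M-V/def2-TZVP, a move by -2.3 kcal/mol. The class's own record, 63 steps computed alike: a median move of -2.9 kcal/mol, eight of ten from -3.3 kcal/mol to -2.3 kcal/mol: this step lies at the upper edge of that span. A next step of this class computed alike: its barrier at M06-2X/def2-TZVP plus the class's median, give or take 0.6 kcal/mol, is what to expect at ωB97M-V/def2-TZVP: it held in eight of ten or more of these steps. This step's own sum, 11.5 kcal/mol, misses its barrier at ωB97M-V/def2-TZVP by 0.6 kcal/mol: within the allowance; with nothing added the two barriers lie 2.3 kcal/mol apart; this step is one of the 63 steps counted.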